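`C[O:6][CH:5]1CN[C:7](=O)[O:1]1`

Which ring of atoms carries the change? At the saddle point the reacting atoms C5, O1, C7 and O6 form a ring of four atoms, in the reaction `C[O:6][CH:5]1CN[C:7](=O)[O:1]1>>C[O:6][C:7](=O)NC[CH:5]=[O:1]`.

The bonds that change in this step: a carbon-oxygen bond forms, two carbon-oxygen bonds break and a carbon-oxygen single bond becomes a double bond; the members of its class, steps that start from one molecule, drawn from two public data sets and recomputed here, share this pattern. For the class it counts which bonds change and which of them share an atom, nothing else in the molecule; no member has more than 10 non-hydrogen atoms.

What is the reactant? It is a five-membered ring of C5, O1, C7, a nitrogen that bears one hydrogen, and a methylene carbon. C7 carries a carbonyl oxygen and is bonded to O1 and to the ring nitrogen. C5 carries one hydrogen and O6, the oxygen of a methoxy group, beside O1.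

Which bonds change between these atoms? The new bond is C7-O6. C7-O1 breaks and C5-O6 breaks. C5-O1 rises to a double bond.

What is new in the product? The five-membered ring is gone and the molecule is an open chain. C7 now bears the methoxy group next to its carbonyl oxygen and the nitrogen. C5 is now an aldehyde carbon, with O1 as its carbonyl oxygen.

The two barriers told here count from the minimum at the reactant end of the path; in this class one molecule passes through the saddle point; all at B3LYP-D3(BJ)/def2-SVP in the gas phase, the geometries and harmonic frequencies too. At absolute zero the vibrations still hold energy, the zero-point energy; its change up to the saddle point corrects the electronic barrier. For this step the calculation gives 63.2 kcal/mol in electronic energy and 60.6 kcal/mol with zero-point energy: its correction is -2.6 kcal/mol. 110 steps counted for the class: a median correction of -2.7 kcal/mol, four in five between -3.4 kcal/mol and -1.6 kcal/mol; this step's correction lies inside that range. With 2.7 kcal/mol taken off, the electronic barrier met the barrier with zero-point energy within 1.1 kcal/mol in at least four of five counted steps; the same serves for a further step of the class. What the median correction gives here, 60.5 kcal/mol, misses the computed 60.6 kcal/mol by 0.1 kcal/mol: inside the margin.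

How often such an estimate holds was counted on some computed cases of the class; for further cases it may hold less often.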